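The forecaster thought that the two structures should meet end to end. The step is drawn as `C[CH:9]=[N+:5]=[N-:8].C/[CH:1]=[CH:6]\C=O>>C[C@@H:9]1[N:5]=[N:8][C@H:1](C)[C@@H:6]1C=O`.

As drawn, from left to right, this step is a 1,3-dipolar cycloaddition of a diazo compound to an alkene.

Partner A is `C[CH:9]=[N+:5]=[N-:8]`, which bears N5, N8 and C9, and partner B is `C/[CH:1]=[CH:6]\C=O`, which bears C1 and C6.

Which atoms have to change their neighbours? C9 carries a methyl group, C1 carries a methyl group, and C6 carries the aldehyde group. Two bonds form, C9-C6 and N8-C1, and C9, N5, N8, C1 and C6 close into a ring of five atoms. C9-N5 drops to a single bond. C6-C1 drops to a single bond.

What barrier might a reader reach from the drawing alone? The forecaster reasoned that the aldehyde group would draw density out of the double bond. It expected the main interaction to be donation from C9 into the empty orbital of partner B. It expected the largest lobe of that orbital to sit on C1, the carbon beta to the aldehyde group. The forecaster judged the pairing of C9 with C6 and N8 with C1 to be the less natural one, so the orbital match should be poorer. That should push the barrier up. It thought that two small partners and a reactive dipole should pull the other way. It guessed a barrier from these two thoughts.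

How long should the forming bonds be at the transition state? The forecaster expected both to be still long. It expected C9-C6 to be the shorter of the two, since that contact should carry the strongest donor-acceptor pairing on this path. It expected N8-C1 to be the longer one.

Where on the path should the saddle point lie? The forecaster concluded that the transition state should be early, since the ring closure should release energy and the ring atoms should be only partly pyramidal.

Now for the energies. Unless something else is named, an energy here is an electronic energy at B3LYP-D3(BJ)/def2-TZVP on geometries from B3LYP-D3(BJ)/def2-SVP in the gas phase and a barrier is counted from the separated molecules. Across the whole step the calculation finds a -27.3 kcal/mol reaction energy between the separate, relaxed molecules of the two sides, in electronic energy at B3LYP-D3(BJ)/def2-TZVP//B3LYP-D3(BJ)/def2-SVP in the gas phase. Splitting the climb by partner comes next. The 19.9 kcal/mol of electronic energy to distort partner A, the 8.4 kcal/mol of electronic energy to distort partner B and the electronic interaction energy of -20.1 kcal/mol between them add up to the barrier of 8.2 kcal/mol in electronic energy above the separated molecules at B3LYP-D3(BJ)/def2-SVP in the gas phase. The climb itself stands as a barrier that comes to 9.5 kcal/mol above the separated molecules, in electronic energy at B3LYP-D3(BJ)/def2-TZVP//B3LYP-D3(BJ)/def2-SVP in the gas phase. The blind forecast of 15.5 kcal/mol for the barrier in electronic energy above the separated molecules at B3LYP-D3(BJ)/def2-TZVP//B3LYP-D3(BJ)/def2-SVP in the gas phase lies 6.0 kcal/mol over the calculated value.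

What do the forming bonds measure? The product supplies the yardstick, with C9-C6 measuring 1.55 Å at the product end of the path and N8-C1 measuring 1.49 Å. At the saddle point the optimised structure has C9-C6 measuring 2.31 Å at the transition state. The forecast of 2.22 Å for C9-C6 is 0.09 Å shorter than the calculated value and counts as a hit. The other forming bond shows N8-C1 measuring 2.12 Å. The forecast of 2.48 Å for N8-C1 is 0.36 Å longer than the calculated value. The guess that C9-C6 would be the shorter of the two forming bonds does not hold.

How do the two partners share their electrons on the way up? The gap from the HOMO of partner B to the LUMO of partner A at B3LYP-D3(BJ)/def2-SVP, 5.7 eV, is larger than the gap from the HOMO of partner A to the LUMO of partner B at B3LYP-D3(BJ)/def2-SVP, 4.0 eV. The bond orders are of Wiberg's kind, in the IAO basis and the charges are IAO charges, at B3LYP-D3(BJ)/def2-SVP. Partner A has given up 0.14 e of charge at the transition state, and partner B has taken up 0.14 e of charge at the transition state.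

What does the path look like as a whole? The path runs in one stage.

How far have the bonds come at the transition state? The two forming bonds carry a bond order of 0.30 for C9-C6 at the transition state and a bond order of 0.38 for N8-C1. The two bonds drawn double on the left show a bond order of 1.31 for C9-N5 and a bond order of 1.45 for C6-C1. The two forming bonds have made 35% of their change in bond order on average. The blind forecast that the transition state would be early holds: the saddle point is early. B3LYP-D3(BJ)/def2-TZVP puts this step's reaction energy too high: on the same geometries ωB97M-V/def2-TZVP gives -38.7 kcal/mol.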